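Which bonds change in the step `C1CC([N+:7](=[CH2:2])[CH-:6]/[CH:10]=[CH:4]\[CH3:1])C1>>C1CC([N:7]([CH3:2])/[CH:6]=[CH:10]\[CH:4]=[CH2:1])C1`, what stands at the reacting atoms, and where does the step lie within its class? H1-C2 has to form and H1-C1 has to break. The step drawn here, read from left to right, is a [1,6] shift of hydrogen from a methyl group, cis to the dipole on the far carbon of the vinyl group, to the methylene end of a vinyl azomethine ylide, giving an N-methyl-1-aminodiene. The reactant is an ylide with a cyclobutyl group, a ring of four carbons, on its nitrogen. N7 bears the formal positive charge and C6 the formal negative charge. N7 is double-bonded to C2, a methylene carbon with two hydrogens, and singly bonded to C6, a carbon with one hydrogen. C6 is bonded to C10, C10 is double-bonded to C4, and C4 carries C1, the methyl carbon that holds H1 and two other hydrogens. The product is the aminodiene, neutral as drawn, with no formal charges. In it, C2 is a methyl carbon on N7 that holds the former H1. N7-C2 drops to a single bond. C6-C10 rises to a double bond, drawn cis, and C1-C4 rises to a double bond, while C4-C10 drops to a single bond. C1 is the terminal methylene carbon of the diene, with two hydrogens. Each reaction energy is taken between the reactant and the product, each at its lowest located minimum; electronic energies in the gas phase are used throughout; the two levels differ in how the energy is computed, not in the structures: the geometries are those of B3LYP-D3(BJ)/def2-SVP. At M06-2X/def2-TZVP this step's reaction energy is -23.8 kcal/mol; at ωB97M-V/def2-TZVP it is -25.7 kcal/mol: a shift of -1.9 kcal/mol. In this class, with 127 steps counted, the median shift is -1.7 kcal/mol and eight of ten fall between -2.6 kcal/mol and -1.0 kcal/mol; this step, not one of those counted, lies inside that span. On a further step of the class, the estimate of the reaction energy at ωB97M-V/def2-TZVP is the value at M06-2X/def2-TZVP less 1.7 kcal/mol, with a margin of 0.9 kcal/mol, as far as that span reaches from the median; it is the shift's spread that the margin measures: how near either level comes to the true value is another matter; a margin of more than half the median (0.9 kcal/mol on 1.7 kcal/mol) leaves the sign of the shift settled in eight cases of ten and its size open between -2.6 kcal/mol and -1.0 kcal/mol: what carries over is which way, not how far. Applied to this step, the rule turns -23.8 kcal/mol into -25.5 kcal/mol (less 1.7 kcal/mol); the value computed at ωB97M-V/def2-TZVP is -25.7 kcal/mol; the difference, 0.2 kcal/mol, is inside the margin; without the median shift the two values lie 1.9 kcal/mol apart.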